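What sits on the reacting atoms of `C[C:5](C)=[NH:3].N/[N:1]=[CH:6]\O>>C[C:5]1(C)[NH:3][CH:6](O)[N:1]1N`? In `C[C:5](C)=[NH:3]`, C5 carries two methyl groups and a double bond to N3, and N3 carries one hydrogen. In `N/[N:1]=[CH:6]\O`, N1 carries an amino group and a double bond to C6, and C6 carries one hydrogen and a hydroxyl group.

The steps of its class are taken from two public data sets and computed anew: those in which the same pattern of bonds between the same elements forms, breaks and changes in order.

Which atoms take part? There are four of them: C5 and N3 from one molecule, N1 and C6 from the other. Each molecule brings one carbon-nitrogen double bond to the step. The two methyl groups, the amino group and the hydroxyl group keep their bonds to the atoms that carry them.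

Which bonds change? C5-N1 forms, joining the carbon with the methyl groups to the nitrogen with the amino group. N3-C6 forms, joining the nitrogen with the hydrogen to the carbon with the hydroxyl group. C5-N3 drops to a single bond, and C6-N1 drops to a single bond. Both of these links remain in the product, and each hydrogen stays on the atom that carried it. At the saddle point the reacting atoms form a ring of four atoms.

What is new in the product? It holds every atom of both molecules in a ring of four atoms, in which carbon and nitrogen alternate: C5, N3, C6, N1. C5 now bears two methyl groups and two ring nitrogens, N3 its hydrogen, C6 its hydrogen and the hydroxyl group, and N1 the amino group.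

The geometries come from B3LYP-D3(BJ)/def2-SVP; the barriers, electronic energies in the gas phase, count from the separated molecules. This step's barrier reads 56.2 kcal/mol at M06-2X/def2-TZVP and 55.6 kcal/mol at ωB97M-V/def2-TZVP, a move by -0.6 kcal/mol. The 31 steps of its class computed alike show -1.2 kcal/mol in the median for that change, eight of ten between -1.6 kcal/mol and -0.9 kcal/mol: this step lies over the upper end of that span. A next step of this class computed alike: its barrier at M06-2X/def2-TZVP plus the class's median, give or take 0.4 kcal/mol, is what to expect at ωB97M-V/def2-TZVP: it held in eight of ten or more of these steps. For this step the sum is 55.0 kcal/mol and the barrier at ωB97M-V/def2-TZVP 55.6 kcal/mol: 0.6 kcal/mol apart, outside the allowance; without the median added the miss is 0.6 kcal/mol; this step is one of the 31 steps counted.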